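In `C[O:1][C@H:2]1C[C@H:3]1CO>>C[O+:1]=[C-:2]C[CH2:3]CO` C3-H2 has to form, while C2-H2 and C2-C3 have to break. The class of this step gathers steps that start from one molecule, drawn from two public data sets and recomputed at one level, in each of which, as here, a carbon-hydrogen bond forms, a carbon-carbon bond breaks, a carbon-hydrogen bond breaks and a carbon-oxygen single bond becomes a double bond. For the class it counts which bonds change and which of them share an atom, nothing else in the molecule; no member has more than 10 non-hydrogen atoms.

The reactant is a three-membered carbocycle made up of C2, C3 and an unlabelled methylene carbon. C2 carries H2 and a methoxy group, attached through O1. C3 carries one hydrogen and a hydroxymethyl group. Both C2 and C3 are drawn as stereocentres in the reactant, and neither is one in the product. C2-H2 breaks and C3-H2 forms, with H2 passing between the two ring carbons that C2-C3 joins. C2-C3 breaks, and the ring opens to a chain. O1-C2 rises to a double bond. At the saddle point three of the four named atoms form a ring, and the other labelled atom lies outside it. In the product C2 bears no hydrogen and a formal negative charge, and its neighbours are O1 and the former ring methylene carbon. O1 bears a formal positive charge. C3 is now a methylene carbon with the former H2 as one of its two hydrogens, standing between the former ring methylene carbon and the hydroxymethyl group.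

Measured from the minimum at the reactant end of the path, the two barriers share one level, B3LYP-D3(BJ)/def2-SVP in the gas phase, which also gave geometries and harmonic frequencies; in this class one molecule passes through the saddle point. The energy that vibrations keep at absolute zero, the zero-point energy, differs between starting point and saddle point: that difference is added to the electronic barrier. This step has an electronic barrier of 57.4 kcal/mol; with zero-point energy it stands at 53.9 kcal/mol: a correction of -3.5 kcal/mol. In the 199 steps counted for this class the median correction is -4.3 kcal/mol, four in five from -5.3 kcal/mol to -3.2 kcal/mol; this step's correction lies inside that range. To estimate a further step of this class, take 4.3 kcal/mol off its electronic barrier and expect to be within 1.1 kcal/mol, as for at least four in five counted steps. Here: 53.1 kcal/mol with the median correction, 53.9 kcal/mol by the calculation: 0.8 kcal/mol apart, inside the margin.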